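`N#C[c:1]1[cH:4][cH:5]o[cH:8]1.c1csc([CH:9]=[O:6])c1`

Two bonds have to be made in this step: C8-C9 forms between a ring carbon of the furan and the aldehyde carbon, and C5-O6 forms between the other carbon next to the ring oxygen and the aldehyde oxygen. The partners are `N#C[c:1]1[cH:4][cH:5]o[cH:8]1`, a furan with a cyano group on C1, and `c1csc([CH:9]=[O:6])c1`, a thiophene that carries the aldehyde group. As drawn, the double bonds C8-C1 and C4-C5 each drop to a single bond, C1-C4 rises to a double bond, and C9-O6 drops to a single bond. The outcome is the bicyclic `N#C[C:1]1=[CH:4][C@H:5]2O[C@@H:8]1[C@H:9](c1cccs1)[O:6]2`, in which the thienyl group stands on C9 and the cyano group stays on C1. At the saddle point the reacting atoms C8, C1, C4, C5, O6 and C9 form a ring of six atoms, and the arrangement is exo.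

The saddle point and the minima on both sides were optimised at B3LYP-D3(BJ)/def2-SVP in the gas phase; every other level enters as a single point on those geometries. How high is the barrier at the level of the geometry? What do the other two levels make of the same saddle point? And where does the product lie relative to the two separate molecules at each of them?

A convention is needed before any energy: unless something else is named, an energy here is an electronic energy at B3LYP-D3(BJ)/def2-SVP in the gas phase, and a barrier is counted from the separated molecules. For the climb to the saddle point, the barrier in electronic energy above the separated molecules in the gas phase, always with the saddle point and the minima on both sides as optimised at B3LYP-D3(BJ)/def2-SVP, comes to 28.6 kcal/mol at B3LYP-D3(BJ)/def2-SVP, 27.5 kcal/mol at M06-2X/6-31G(d) and 32.8 kcal/mol at ωB97X-D/def2-TZVP.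

The reaction energies are taken in the same order of levels. The geometry's own level yields a reaction energy in electronic energy between the separate, relaxed molecules of the two sides at B3LYP-D3(BJ)/def2-SVP in the gas phase that comes to 10.8 kcal/mol. Next comes a reaction energy in electronic energy between the separate, relaxed molecules of the two sides at M06-2X/6-31G(d)//B3LYP-D3(BJ)/def2-SVP in the gas phase that comes to 3.2 kcal/mol. The third level has a reaction energy in electronic energy between the separate, relaxed molecules of the two sides at ωB97X-D/def2-TZVP//B3LYP-D3(BJ)/def2-SVP in the gas phase that comes to 10.1 kcal/mol.

What remains is the shift of the barrier against the level of the geometry: set against B3LYP-D3(BJ)/def2-SVP, ωB97X-D/def2-TZVP//B3LYP-D3(BJ)/def2-SVP raises the barrier, counted from the separated molecules, by 4.3 kcal/mol, both in electronic energy in the gas phase.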